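`C[C@@:3]1(C(=O)C(F)(F)F)[CH2:7][N:1]1[N:8]=O`

Of the two ring bonds that hold N1 to carbon in this molecule, which one has given way further when the saddle point is reached?

The step as drawn is `C[C@@:3]1(C(=O)C(F)(F)F)[CH2:7][N:1]1[N:8]=O>>C[C:3](C(=O)C(F)(F)F)=[CH2:7].O=[N+:8]=[N-:1]`.

The step drawn here, read from left to right, is a cheletropic loss of nitrous oxide from an N-nitrosoaziridine.

Reading the left side, the ring has three atoms: C3, C7 and N1. N1 also carries the nitroso nitrogen N8. C3 bears a methyl group and a carbonyl group with a trifluoromethyl group on it, while C7 is a plain methylene end. C3-N1 and C7-N1 both break. C3-C7 and N1-N8 each rise to a double bond, and N1 stays on N8 in the small product. So the two ring carbons differ in their substituents, and the question is what happens to each of their bonds to N1.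

How do the two bonds start, and how long are they at the saddle point? The optimised reactant has C3-N1 at 1.46 Å at the reactant end of the path and C7-N1 at 1.43 Å. The saddle point itself has lengths of 1.96 Å for C3-N1 and 1.55 Å for C7-N1 at the transition state.

Charges are IAO charges and bond orders are Wiberg bond orders in the IAO basis. How far has each ring bond travelled? C3-N1 has covered 46% of the way to its product bond order at the transition state, while C7-N1 has covered 20% of the way to its product bond order. The other two bonds in play come out as C3-C7 with a bond order of 1.12 and N1-N8 with a bond order of 1.48.

Does the path break up into separate events, then? Along the path the bonds change in one stage, and along the path C7-N1 lags behind C3-N1. The calculation assigns the step a synchronicity of 0.60 at the transition state.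

Where between the two ends does the saddle point lie? The saddle point is early, and the two breaking bonds have made 33% of their change in bond order on average at the transition state.

Does charge gather on the departing nitrogen? N1 carries a charge of -0.11 e on N1 at the reactant end of the path, and the saddle point gives it a charge of -0.20 e on N1 at the transition state.

How high is the climb? Energies are given in electronic energy at B3LYP-D3(BJ)/def2-SVP in the gas phase, unless something else is named, and a barrier is counted from the reactant at its lowest located minimum. The calculation arrives at a 21.8 kcal/mol barrier in electronic energy above the reactant at its lowest located minimum at B3LYP-D3(BJ)/def2-SVP in the gas phase.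

What does a continuum of acetonitrile do to that climb? Going from the gas phase to a conductor-like polarizable continuum model of acetonitrile at B3LYP-D3(BJ)/def2-SVP, in electronic energy, lowers the barrier, counted from the reactant at its lowest located minimum, by 1.5 kcal/mol.

And where does the step end? Its two products stand at a reaction energy in electronic energy between the separate, relaxed molecules of the two sides at B3LYP-D3(BJ)/def2-SVP in the gas phase that comes to -27.4 kcal/mol.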